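Good morning, everyone. Start with me at the reactant end of the path, and write the two molecules on the board as drawn: `C/[N+:5]([CH2-:7])=[CH:2]/C.C/[CH:9]=[CH:4]\OC(F)(F)F>>C[N:5]1[CH2:7][C@@H:9](C)[C@@H:4](OC(F)(F)F)[C@H:2]1C`. As drawn, from left to right, this step is a 1,3-dipolar cycloaddition of an azomethine ylide to an alkene.

Take the dipole, `C/[N+:5]([CH2-:7])=[CH:2]/C`, atom by atom. You have N5 in the middle, with a formal positive charge and a methyl group of its own. On one side it is joined to C7, a methylene end with a formal negative charge. On the other side it carries a double bond to C2, and C2 bears a methyl group. Now the alkene, `C/[CH:9]=[CH:4]\OC(F)(F)F`. Its double bond runs between C9 and C4. C9 bears a methyl group, and C4 bears an oxygen that in turn carries a trifluoromethyl group.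

Now read across to the right of the arrow. You find a ring of five atoms: N5, C7, C9, C4 and C2, in that order round the ring. So two bonds form, C2-C4 and C7-C9. In the drawing, C2-N5 drops to a single bond, and C4-C9 drops to a single bond as well. The formal charges on N5 and C7 are gone from the right-hand side. The path you are following is the exo one, and at its transition state the reacting atoms form a ring of five atoms.

Before we walk the path, a convention: unless the sentence names something else, read every energy as electronic energy at B3LYP-D3(BJ)/def2-SVP in the gas phase and every barrier as measured from the complex of the two partners. Likewise, by bond order is meant the Wiberg bond order in the IAO basis.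

Keep your eye on C2-C4 and C7-C9: the point at 3% of the stretch of the path in which the bonds change has an electronic energy at B3LYP-D3(BJ)/def2-SVP in the gas phase of 2.1 kcal/mol above the complex of the two partners, with 2.84 Å for C2-C4 (bond order 0.07), 2.79 Å for C7-C9 (0.08).

Where does the transition state lie? The transition state lies at 34% of the stretch of the path in which the bonds change.

How high is the barrier? The calculation gives a 5.4 kcal/mol barrier at B3LYP-D3(BJ)/def2-SVP in the gas phase, in electronic energy, above the complex of the two partners. Right beside it stands a 7.6 kcal/mol barrier at ωB97M-V/def2-TZVP//B3LYP-D3(BJ)/def2-SVP in the gas phase, in electronic energy, above the complex of the two partners.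

How much of the change in bond order has been made by then? The two forming bonds have made 26% of their change in bond order at the transition state, on average: by that measure (under 40% early, over 60% late) it is early; where it lies on the way, in per cent of the stretch, is another measure.

As for the profile, the path has a single stage.

Now walk on along the stretch and look at C2-C4 and C7-C9 again: the point at 96% of the stretch of the path in which the bonds change has an electronic energy at B3LYP-D3(BJ)/def2-SVP in the gas phase of 42.2 kcal/mol below the complex of the two partners, with 1.80 Å for C2-C4 (bond order 0.86), 1.66 Å for C7-C9 (0.94).

From the point at 96% of that stretch the energy has 13.7 kcal/mol yet to fall to the minimum at the product end of the path. The step as drawn has a reaction energy of -55.9 kcal/mol at B3LYP-D3(BJ)/def2-SVP in the gas phase, in electronic energy, between the minima at the two ends of the path.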